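At the reactant end of the path, before any bond has started to change, there are two separate molecules to look at: the pyrone `O=c1o[cH:8][c:4](-c2ccccc2)[cH:3][cH:6]1` and bromoacetylene `Br[C:1]#[CH:7]`. The whole change, as drawn, is `O=c1o[cH:8][c:4](-c2ccccc2)[cH:3][cH:6]1.Br[C:1]#[CH:7]>>O=C1O[C@H:8]2[C:4](c3ccccc3)=[CH:3][C@@H:6]1[CH:7]=[C:1]2Br`. As drawn, from left to right, this step is a Diels-Alder reaction of a 2-pyrone with an alkyne.

Start with the pyrone. It is a six-membered ring holding one oxygen and a carbonyl carbon, and the other four ring positions are plain carbons. Walk round it from the ring oxygen: C8 comes next and bears a hydrogen, then C4 with the phenyl group, then C3 with a hydrogen, then C6 with a hydrogen. C6 is attached to the carbonyl carbon, which closes the ring back to the oxygen. The two ends of this four-carbon stretch differ: C8 has the ring oxygen beside it, C6 the carbonyl carbon. The partner has two carbons joined by a triple bond, C1 carrying the bromine and C7 carrying a hydrogen.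

Two bonds form. C6-C7 forms between the carbonyl end of the stretch and the hydrogen-bearing alkyne carbon. C8-C1 forms between the oxygen end and the bromine-bearing carbon. Inside the pyrone, written with its two ring double bonds, C4-C8 drops to a single bond, C6-C3 drops to a single bond, and C3-C4 rises to a double bond. C7-C1 goes from a triple bond to a double bond. Every atom of both molecules stays on board, and nothing leaves in this step.

Now look at what the product carries. C8 and C6 are the two bridgeheads, each with four single bonds and each still holding its hydrogen. Three bridges of two atoms each run between them: the ring oxygen with the carbonyl carbon, C4 with C3, and C1 with C7. C8 has as neighbours the ring oxygen, C4 with its phenyl group and C1 with its bromine. C6 has as neighbours the carbonyl carbon, C3 and C7, and both C3 and C7 bear a hydrogen. The phenyl group stays on C4, now double-bonded to C3, and the bromine stays on C1, now double-bonded to C7.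

A bond's progress is the share made of its change in Wiberg bond order from end to end of the path; the energies, electronic, in the gas phase, at B3LYP-D3(BJ)/def2-SVP, count from the complex of the two partners. 23.4 kcal/mol up to the saddle point, -38.3 kcal/mol from end to end of the path. At the saddle point C6-C7 measures 2.35 Å (bond order 0.27) and C8-C1 measures 2.18 Å (bond order 0.34). There the two forming bonds have come 31% of their way on the mean; in its class, 157 steps computed alike, the median is 33% and eight of ten lie between 31% and 35%: this step lies at the lower edge of that span, within a point of its end. Up to a reaction energy of -31.9 kcal/mol, their median, these steps make up the more downhill half, with saddle points at a median of 32%; the other half at 34%: in this class the bonds have come less far at the saddle points of the more downhill steps; this step is of the more downhill half. Three classes, computed alike and ordered by their median reaction energies, each with that median and, behind it, the median of how far the bonds have come at its saddle points: 84 steps of the kind a gas-phase insertion of a singlet carbene into the O-H bond of a single alcohol molecule: -62.1 kcal/mol, 50%; this step's own class, 157 steps: -31.9 kcal/mol, 33%; 60 steps of the kind a four-centre elimination of a hydrogen halide: +14.1 kcal/mol, 50%. Eight of ten or more of the steps of this step's class keep within 2 points of its median; allow for as much on a next step of the class; less far the more downhill that next step is.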